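Look at `C[Si](C)(C)O/[CH:1]=[CH:5]/[CH2:3][N:9]=[N+:6]=[N-:8]>>C[Si](C)(C)O[C@@H:1]([CH:5]=[CH2:3])[N:8]=[N+:6]=[N-:9]`: a trimethylsilyloxy group sits on C1, an azide group sits on C3, and C5 stands between them. As drawn, from left to right, this step is a [3,3]-sigmatropic shift of an allylic azide (Winstein rearrangement). What is the reactant? You have an alkene, C1 doubly bonded to C5, with one hydrogen on each of those two carbons, and C3 is a methylene carbon bonded to C5 and to N9. The azide chain runs N9, N6, N8, with the formal positive charge on N6 and the formal negative charge on N8 at the free end. Which bonds change? N8-C1 forms and N9-C3 breaks. C3-C5 rises to a double bond, and C5-C1 drops to a single bond. And the product? C1 now bears the oxygen, a hydrogen, the azide through N8, and a vinyl group built from C5 and C3, with C3 as its methylene end. These four different groups make C1 a stereocentre, drawn with one definite configuration. In the product's azide, the free end is N9, and the formal negative charge stands there. As its zero a barrier has the reactant at its lowest located minimum; nothing was optimised in a solvent model: the gas-phase geometries are kept, and the energy in such a model is computed on them as they are; one level serves throughout, B3LYP-D3(BJ)/def2-SVP, and the energies are electronic. For this step the calculation gives a barrier of 21.0 kcal/mol in the gas phase and of 18.2 kcal/mol in a conductor-like polarizable continuum model of acetonitrile, a shift of -2.8 kcal/mol with the change of medium. Looking at all 140 counted steps of this class, the shift of the barrier has -1.7 kcal/mol as its median and -2.6 kcal/mol to -0.7 kcal/mol as the span of eight in ten; this step, itself counted, lies below that span. If a further step of this class is in question, take 1.7 kcal/mol off the value in the gas phase, and the result estimates that step's barrier in the conductor-like model of acetonitrile, in most cases within 1.0 kcal/mol, the span's greatest distance from the median; the margin is on the shift alone, not on how true the continuum model is; at 1.0 kcal/mol the margin is over half of the median's 1.7 kcal/mol: the rule says which way the barrier shifts rather than how far. For the step at hand, 21.0 kcal/mol less 1.7 kcal/mol gives 19.3 kcal/mol, and the calculation in the conductor-like model of acetonitrile has 18.2 kcal/mol; the two lie 1.1 kcal/mol apart, outside the margin; without the 1.7 kcal/mol of the rule the gap is 2.8 kcal/mol.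

How often such an estimate holds was counted on some computed cases of the class; for further cases it may hold less often.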